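Two drawn bonds define the step `C[N+:3](C)([O-:6])[CH2:9]/[CH:7]=[CH:2]/c1cccnc1>>C[N:3](C)[O:6][C@H:2](c1cccnc1)[CH:7]=[CH2:9]`: C2-O6 forms and C9-N3 breaks. The step drawn here, read from left to right, is a [2,3]-Meisenheimer rearrangement of an allylic amine oxide. In the reactant, N3 carries two methyl groups, the formally negative O6 and the methylene carbon C9, and it bears the formal positive charge. C9 is joined to C7, and C7 is double-bonded to C2, which carries the pyridine ring. In the product, C2 is a stereocentre holding O6, the ring and a hydrogen, O6 stays bonded to N3, and both formal charges are gone. The carbon chain changes with this: C7-C9 rises to a double bond, and C2-C7 drops to a single bond.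

What, then, is the barrier of this step? One saddle point separates these two structures, yet several numbers can be quoted for it. From which point is the climb counted, what happens to the number when the level of theory changes on fixed geometries, and what does a continuum medium do to it?

For the discussion that opens here, unless something else is named, barriers are counted from the reactant at its lowest located minimum and given in electronic energy, in the gas phase, at ωB97M-V/def2-TZVP//B3LYP-D3(BJ)/def2-SVP. In the calculation the step faces a barrier that comes to 20.3 kcal/mol above the reactant at its lowest located minimum, in electronic energy at ωB97M-V/def2-TZVP//B3LYP-D3(BJ)/def2-SVP in the gas phase. The step starts from one molecule, so every zero here lies on that molecule. Two such starting points are available: the reactant at its lowest located minimum, used above, and the minimum that the path itself reaches at its reactant end. Next comes a barrier that comes to 20.3 kcal/mol above the minimum at the reactant end of the path, in electronic energy at ωB97M-V/def2-TZVP//B3LYP-D3(BJ)/def2-SVP in the gas phase.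

What does the level of theory do on fixed geometries? Level after level on the same structures (the saddle point and the minima on both sides, from B3LYP-D3(BJ)/def2-SVP), the barrier in electronic energy above the reactant at its lowest located minimum in the gas phase reads 9.3 kcal/mol at B3LYP-D3(BJ)/def2-SVP, 12.0 kcal/mol at B3LYP/6-31G(d), 11.1 kcal/mol at B3LYP-D3(BJ)/6-31G(d), 20.5 kcal/mol at M06-2X/6-31G(d) and 20.3 kcal/mol at ωB97M-V/def2-TZVP. Each of these can also be set against the level at which the geometries were obtained. In the first comparison, in electronic energy in the gas phase, the change from B3LYP-D3(BJ)/def2-SVP to B3LYP/6-31G(d)//B3LYP-D3(BJ)/def2-SVP raises the barrier, counted from the reactant at its lowest located minimum, by 2.7 kcal/mol. In the second, in electronic energy in the gas phase, the change from B3LYP-D3(BJ)/def2-SVP to B3LYP-D3(BJ)/6-31G(d)//B3LYP-D3(BJ)/def2-SVP raises the barrier, counted from the reactant at its lowest located minimum, by 1.8 kcal/mol. In the third, in electronic energy in the gas phase, the change from B3LYP-D3(BJ)/def2-SVP to M06-2X/6-31G(d)//B3LYP-D3(BJ)/def2-SVP raises the barrier, counted from the reactant at its lowest located minimum, by 11.2 kcal/mol.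

The medium comes last, with four continuum treatments. In the first of them, the barrier, counted from the reactant at its lowest located minimum, rises by 4.5 kcal/mol on the way from the gas phase into a conductor-like polarizable continuum model of acetonitrile, at B3LYP-D3(BJ)/def2-SVP, in electronic energy. In the second, the barrier, counted from the reactant at its lowest located minimum, rises by 3.5 kcal/mol on the way from the gas phase into the SMD (solvation model based on density) continuum model of acetonitrile, at B3LYP-D3(BJ)/def2-SVP, in electronic energy. In the third, the barrier, counted from the reactant at its lowest located minimum, rises by 2.4 kcal/mol on the way from the gas phase into a conductor-like polarizable continuum model of toluene, at B3LYP-D3(BJ)/def2-SVP, in electronic energy. In the fourth, the barrier, counted from the reactant at its lowest located minimum, rises by 1.8 kcal/mol on the way from the gas phase into the SMD (solvation model based on density) continuum model of toluene, at B3LYP-D3(BJ)/def2-SVP, in electronic energy.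

Where does the step lead? The step shows a reaction energy that comes to -12.2 kcal/mol between the minima at the two ends of the path, in electronic energy at B3LYP-D3(BJ)/def2-SVP in the gas phase. The path closes with a reaction energy that comes to -10.9 kcal/mol between the minima at the two ends of the path, in electronic energy at ωB97M-V/def2-TZVP//B3LYP-D3(BJ)/def2-SVP in the gas phase.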